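`C[c:2]1[n:11][cH:10][cH:5][n:4][n:9]1.CC(C)[C:3](C)=[CH2:8]>>CC(C)[C@:3]1(C)[C@H:5]2[CH:10]=[N:11][C@:2](C)([N:9]=[N:4]2)[CH2:8]1`

`C[c:2]1[n:11][cH:10][cH:5][n:4][n:9]1.C[C:3](C)=[CH2:8]>>C[C@:2]12[N:11]=[CH:10][C@H:5]([N:4]=[N:9]1)[C:3](C)(C)[CH2:8]2`

As drawn, from left to right, either reaction is a Diels-Alder reaction of an azine with an alkene or allene.

Same in both reactions: the azine, a six-membered ring running C2, N11, C10, C5, N4, N9, with three ring nitrogens, a methyl group on C2 and one hydrogen each on C10 and C5. The partner is an alkene in both as well: C8 is a methylene end, double-bonded to C3, and C3 carries two carbon groups.

For the isopropyl member and the methyl member alike, two bonds form: C2-C8 and C5-C3. No bond breaks outright as drawn. In the azine, C2-N9, N4-C5, C2-N11 and C10-C5 each drop to a single bond, and N9-N4 and N11-C10 each rise to a double bond. In the alkene, C8-C3 drops to a single bond.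

The one change sits directly on C3, an atom that gains a bond. C3 has a methyl group in both members; its other group is isopropyl in the isopropyl member and methyl in the methyl member.

Each product is a bicycle with bridgeheads C2 and C5, linked by three two-atom bridges: N9-N4, N11-C10 and C8-C3. The changed group stays on C3.

No structure is optimised anew in the solvent model: the geometries are the gas-phase ones; every barrier below is an electronic energy at B3LYP-D3(BJ)/def2-SVP; which barrier is the lower is said only for gaps over 1.0 kcal/mol; the zero of both barriers is the separated molecules.

The isopropyl member comes to a barrier of 18.7 kcal/mol in the gas phase, the methyl member to one of 17.6 kcal/mol; the methyl member's is the lower by 1.1 kcal/mol.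

For the isopropyl member the barrier in a conductor-like polarizable continuum model of acetonitrile is 18.8 kcal/mol, for the methyl member it is 17.6 kcal/mol; the methyl member's is the lower by 1.2 kcal/mol.

Going from the gas phase to the conductor-like model of acetonitrile, the barrier of the isopropyl member moves by +0.1 kcal/mol, that of the methyl member by 0.0 kcal/mol; the gap, the methyl member's barrier less the isopropyl member's, goes from -1.1 kcal/mol to -1.2 kcal/mol: a move of 0.1 kcal/mol.

For the 406 pairs counted in this class, which 314 reactions make up, 1.1 kcal/mol is the median size of a barrier's move and 0.7 kcal/mol that of a gap's; eight of ten gaps move by 1.4 kcal/mol or less; where the gap is called in the gas phase, in 254 pairs, the order holds in the conductor-like model of acetonitrile in 192, turns in 5 and is too close to call in 57; this pair is one of those counted.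

If a further pair of this class is in question, the gap in the conductor-like model of acetonitrile is usually found within 1.4 kcal/mol of the gap in the gas phase; a single barrier moves further, though by less than twice as much: 1.1 kcal/mol in the median against 0.7 kcal/mol; these numbers leave aside how near the continuum model comes to the truth.

Worked on this pair: a move of 0.1 kcal/mol, within the allowance of 1.4 kcal/mol; the pair's order holds: the methyl member has the lower barrier in the gas phase and in the conductor-like model of acetonitrile.

How often such an estimate holds was counted on some computed cases of the class; for further cases it may hold less often.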